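`CC[S@:6](=O)COC(C)=O.C[C:4](=[O:1])[O:7][OH:3]`

Notes to self, starting from the drawing. S6 carries an ethyl group, one oxygen already, and a methylene whose other bond goes to the oxygen of an ester group. In the peracid, the end oxygen O3 bears H3 and is bonded to O7. O7 sits on C4, which also carries a methyl group and the double-bonded O1. Written out, the step is `CC[S@:6](=O)COC(C)=O.C[C:4](=[O:1])[O:7][OH:3]>>CC[S@:6](=O)(COC(C)=O)=[O:3].C[C:4]([OH:1])=[O:7]`. As drawn, from left to right, this step is an oxidation of a sulfoxide to a sulfone by a peracid. S6-O3 forms and H3-O1 forms; O3-H3 and O3-O7 break.

From these structures the forecaster reasoned that a sulfoxide sulfur would be a weaker nucleophile than a thioether sulfur. It reasoned that the methylene with its ester oxygen would drain further electron density from S6. The forecaster expected a barrier above that of a simple sulfide. For the whole step, the forecaster reasoned that trading the very weak oxygen-oxygen bond for a strong sulfur-oxygen double bond would dominate. The forecaster concluded that the step would run downhill.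

Now the height of the climb. The level is ωB97M-V/def2-TZVP//B3LYP-D3(BJ)/def2-SVP in the gas phase and the energies are given in electronic energy, unless something else is named; a barrier is counted from the separated molecules. The calculation gives a barrier of 16.0 kcal/mol in electronic energy above the separated molecules at ωB97M-V/def2-TZVP//B3LYP-D3(BJ)/def2-SVP in the gas phase. The blind forecast of 20.0 kcal/mol for the barrier in electronic energy above the separated molecules at ωB97M-V/def2-TZVP//B3LYP-D3(BJ)/def2-SVP in the gas phase lies 4.0 kcal/mol over the calculated value.

Next, the kinds of energy for this saddle point. With zero-point energy in, the count comes to a barrier of 15.9 kcal/mol in electronic energy with zero-point energy above the separated molecules at ωB97M-V/def2-TZVP//B3LYP-D3(BJ)/def2-SVP in the gas phase. Enthalpy has a barrier of 16.0 kcal/mol in enthalpy above the separated molecules at ωB97M-V/def2-TZVP//B3LYP-D3(BJ)/def2-SVP in the gas phase. The harmonic treatment of free energy gives a barrier of 27.6 kcal/mol in free energy (harmonic, 1 atm) above the separated molecules at ωB97M-V/def2-TZVP//B3LYP-D3(BJ)/def2-SVP in the gas phase. Treating the low modes after Grimme gives a barrier of 28.9 kcal/mol in free energy (low modes after Grimme, 1 atm) above the separated molecules at ωB97M-V/def2-TZVP//B3LYP-D3(BJ)/def2-SVP in the gas phase. The standard state says at what concentration a free energy counts its molecules: for a dissolved species that is a mole per litre, against an atmosphere of pressure for a gas. At that standard state the harmonic treatment comes to a barrier of 25.7 kcal/mol in free energy (harmonic, 1 M) above the separated molecules at ωB97M-V/def2-TZVP//B3LYP-D3(BJ)/def2-SVP in the gas phase. The low-mode treatment there stands at a barrier of 27.0 kcal/mol in free energy (low modes after Grimme, 1 M) above the separated molecules at ωB97M-V/def2-TZVP//B3LYP-D3(BJ)/def2-SVP in the gas phase.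

So far every number has counted from the separated molecules. The two partners also form a complex at the reactant end of the path, and that minimum is a zero of its own. Counted from it, the climb is a barrier of 25.4 kcal/mol in electronic energy above the complex of the two partners at ωB97M-V/def2-TZVP//B3LYP-D3(BJ)/def2-SVP in the gas phase. Enthalpy from this zero has a barrier of 24.1 kcal/mol in enthalpy above the complex of the two partners at ωB97M-V/def2-TZVP//B3LYP-D3(BJ)/def2-SVP in the gas phase. The low-mode free energy comes to a barrier of 24.9 kcal/mol in free energy (low modes after Grimme, 1 atm) above the complex of the two partners at ωB97M-V/def2-TZVP//B3LYP-D3(BJ)/def2-SVP in the gas phase.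

How far apart do the two zeros lie? Counted from the complex of the two partners the barrier in electronic energy at B3LYP-D3(BJ)/def2-SVP in the gas phase is 11.4 kcal/mol higher than counted from the separated molecules. The depth of the complex is no sharp number here: in a double-zeta basis close partners borrow each other's basis functions, and that lowers both the complex and the transition state by a few kcal/mol against the separated molecules.

Last, where the step leads. The path ends with a reaction energy of -75.6 kcal/mol in electronic energy between the minima at the two ends of the path at ωB97M-V/def2-TZVP//B3LYP-D3(BJ)/def2-SVP in the gas phase. The same two minima show a reaction energy of -61.6 kcal/mol in electronic energy between the minima at the two ends of the path at B3LYP-D3(BJ)/def2-SVP in the gas phase. The separated molecules show a reaction energy of -71.5 kcal/mol in electronic energy between the separate, relaxed molecules of the two sides at ωB97M-V/def2-TZVP//B3LYP-D3(BJ)/def2-SVP in the gas phase. The blind forecast of -66.0 kcal/mol for the reaction energy in electronic energy between the separate, relaxed molecules of the two sides at ωB97M-V/def2-TZVP//B3LYP-D3(BJ)/def2-SVP in the gas phase lies 5.5 kcal/mol over the calculated value.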